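I need the bonds that get made and broken in `C[C:5]([CH3:9])=[C:7](C)[N-:8][N+:3]#[C:1]c1ccccc1>>C[C:5](=[CH2:9])/[C:7](C)=[N:8]\[N:3]=[CH:1]\c1ccccc1`. H9-C1 forms. H9-C9 breaks. Those are the two I commit to tracking.

The step drawn here, read from left to right, is a [1,6] shift of hydrogen from a methyl group, cis to the dipole on the far carbon of the vinyl group, to the nitrile carbon of an N-vinyl nitrile imine, giving an azine. This shift is one of two rival steps of this nitrile imine, and this calculation does not show it to beat the other, ring closure to a 4H-pyrazole.

Now I read the left side atom by atom. C9 is a methyl carbon carrying H9, and it sits on C5. C5 also carries another methyl group and is drawn double to C7. C7 carries a methyl group of its own and N8. N8 has the formal minus charge. N3, its neighbour, has the formal plus charge and is drawn triple to C1. C1 carries the phenyl ring.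

Now the right side. C1 carries the former H9 as well as the phenyl ring, and C9 is a methylene end. C9-C5 rises to a double bond. C5-C7 drops to a single bond. C7-N8 rises to a double bond. N3 and C1 are drawn double here. N8-N3 is drawn single on both sides. The formal charges are gone. Walking from C9, I pass C5, C7, N8 and N3 to reach C1, so H9 moves between the two ends of a chain of six atoms. The phenyl ring and the two unlabelled methyl groups stay as drawn.

The drawing gives me atoms and bonds. It gives me no energy. So I walk the path from the reactant end to the product end, and I keep my eye on H9.

I fix my terms once: what follows is electronic energy at B3LYP-D3(BJ)/def2-SVP in the gas phase, with each barrier counted from the minimum at the reactant end of the path, wherever nothing else is named. One more term: the bond orders are of Wiberg's kind, in the IAO basis.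

I look at H9 and its two carbons, C9 and C1: 2% of the way along the stretch of the path in which the bonds change, the electronic energy at B3LYP-D3(BJ)/def2-SVP in the gas phase lies 9.4 kcal/mol above the minimum at the reactant end of the path; H9-C1 measures 2.01 Å (bond order 0.05), H9-C9 measures 1.11 Å (0.89).

Where does the transition state lie? The transition state lies at 49% of the stretch of the path in which the bonds change.

How high is it? The calculation gives an 18.7 kcal/mol barrier above the minimum at the reactant end of the path, in electronic energy at B3LYP-D3(BJ)/def2-SVP in the gas phase. Beside it stands a 21.7 kcal/mol barrier above the minimum at the reactant end of the path, in electronic energy at ωB97M-V/def2-TZVP//B3LYP-D3(BJ)/def2-SVP in the gas phase.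

Is this transition state early, central or late? Early or late is judged here by the bond orders: on average the two forming and breaking bonds have come 44% of their way at the transition state (early under 40%, late over 60%), which makes it central; the place on the way, in per cent of the stretch, is a second measure. Along the path the bonds change in one stage.

Again I look at H9-C1 and H9-C9: 93% of the way along the stretch of the path in which the bonds change, the electronic energy at B3LYP-D3(BJ)/def2-SVP in the gas phase lies 2.9 kcal/mol above the minimum at the reactant end of the path; H9-C1 measures 1.10 Å (bond order 0.86), H9-C9 measures 1.98 Å (0.05).

From the point at 93% of that stretch the energy has 28.1 kcal/mol yet to fall to the minimum at the product end of the path. The calculation puts the whole step at a -25.2 kcal/mol reaction energy between the minima at the two ends of the path, in electronic energy at B3LYP-D3(BJ)/def2-SVP in the gas phase.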